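`COC[C:2]([N-:1][N+:4]#[C:8]C)=[C:10](C)[CH3:6]`

Two bonds are on the board for us, H6-C8 that forms and H6-C6 that breaks, in the step `COC[C:2]([N-:1][N+:4]#[C:8]C)=[C:10](C)[CH3:6]>>COC/[C:2](=[N:1]/[N:4]=[CH:8]/C)[C:10](C)=[CH2:6]`. The step drawn here, read from left to right, is a [1,6] shift of hydrogen from a methyl group, cis to the dipole on the far carbon of the vinyl group, to the nitrile carbon of an N-vinyl nitrile imine, giving an azine. This shift is one of two rival steps of this nitrile imine, and this calculation does not show it to beat the other, ring closure to a 4H-pyrazole.

Let us take the left-hand structure slowly. C10 carries two methyl groups, and C6 is one of them, with H6 among its hydrogens. C10 is double-bonded to C2, and C2 carries the methoxymethyl group and N1. N1 bears the formal negative charge and N4 the formal positive charge. N4 is joined to C8 by a triple bond, and C8 carries a methyl group. Counting along the chain from C6 we pass C10, C2, N1 and N4 and arrive at C8, six heavy atoms in all, and H6 has to go from one end of that chain to the other.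

Now the right-hand side. The former H6 is bonded to C8, and C6 has become a methylene end. C6-C10 rises to a double bond. C2-N1 rises to a double bond. C10-C2 drops to a single bond. N4-C8 is drawn triple on the left and double on the right, and the formal charges on N1 and N4 are gone. C10 keeps its other methyl group, and the methoxymethyl group stays on C2.

That is what the drawing gives us, and for the rest we turn to the calculation. We need two conventions for that. Here the level is B3LYP-D3(BJ)/def2-SVP in the gas phase, energies are told in electronic energy and a barrier is measured from the minimum at the reactant end of the path, save where something else is named. By bond order is meant the Wiberg bond order in the IAO basis, by charge the IAO charge.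

Where do H6-C8 and H6-C6 stand on the way to the transition state? The point at 26% of the stretch of the path in which the bonds change has an electronic energy at B3LYP-D3(BJ)/def2-SVP in the gas phase of 13.0 kcal/mol above the minimum at the reactant end of the path, with 1.75 Å for H6-C8 (bond order 0.12), 1.13 Å for H6-C6 (0.82).

Where does the transition state lie? The transition state lies at 51% of the stretch of the path in which the bonds change.

How high does it stand? The calculation gives a barrier of 18.7 kcal/mol in electronic energy above the minimum at the reactant end of the path at B3LYP-D3(BJ)/def2-SVP in the gas phase. Beside it stands a barrier of 21.8 kcal/mol in electronic energy above the minimum at the reactant end of the path at ωB97M-V/def2-TZVP//B3LYP-D3(BJ)/def2-SVP in the gas phase. The path runs in one stage.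

How far has the change in bond order gone at the transition state? The two forming and breaking bonds have made 45% of their change in bond order at the transition state, on average: by that measure (under 40% early, over 60% late) it is central; where it lies on the way, in per cent of the stretch, is another measure.

We return to H6-C8 and H6-C6 on the product side of the saddle point. The point at 74% of the stretch of the path in which the bonds change has an electronic energy at B3LYP-D3(BJ)/def2-SVP in the gas phase of 9.3 kcal/mol above the minimum at the reactant end of the path, with 1.13 Å for H6-C8 (bond order 0.79), 1.73 Å for H6-C6 (0.12).

The point at 74% of that stretch is not the path's end: its energy stands 32.4 kcal/mol above the minimum at the product end of the path. The step as a whole has a -23.1 kcal/mol reaction energy in electronic energy between the minima at the two ends of the path at B3LYP-D3(BJ)/def2-SVP in the gas phase.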